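`Oc1ccc([C:7]2=[CH:9][CH2:6][CH2:8]2)cc1>>Oc1ccc([C:7]([CH:9]=[CH2:6])=[CH2:8])cc1`

`O=C(C(F)(F)F)[C:7]1=[CH:9][CH2:6][CH2:8]1>>O=C(C(F)(F)F)[C:7]([CH:9]=[CH2:6])=[CH2:8]`

Taken from left to right as drawn, the one reaction is an electrocyclic ring opening of a cyclobutene and so is the other.

The single change between the two structures is the group on C7: a benzene ring bearing a hydroxyl group in the 4-hydroxyphenyl member, a carbonyl carbon bearing a trifluoromethyl group in the trifluoroacetyl member. Each left-hand side is a four-membered carbon ring holding one carbon-carbon double bond. Each right-hand side is an open chain of four carbons with two carbon-carbon double bonds. The labels are the same in both members: on the left, C7 is double-bonded to C9, and the ring runs on through C6 and C8 back to C7. The C6-C8 bond breaks. C9-C6 rises to a double bond, and C7-C8 rises to a double bond; the right-hand side has these two double bonds and the left-hand side has not. C9-C7 drops to a single bond. C7 is itself an atom whose bonds change, and the group stands directly on it on both sides. The hydroxyl oxygen is attached to the ring carbon opposite the one bound to C7. The carbonyl carbon of the trifluoroacetyl group is bound to C7, and the three fluorines stand one carbon beyond it.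

The structures of reactants and products were optimised once, in the gas phase, and both media use them; for both members the reaction energy is taken between the reactant and the product, each at its lowest located minimum, right-hand side less left-hand side; what is compared throughout is the electronic reaction energy at B3LYP-D3(BJ)/def2-SVP; lower means more negative or less positive, and a lower member is named only where the two differ by more than 1.0 kcal/mol. In the gas phase the 4-hydroxyphenyl member shows a reaction energy of -5.8 kcal/mol, the trifluoroacetyl member one of -4.3 kcal/mol; the two differ by 1.5 kcal/mol, with the 4-hydroxyphenyl member the lower. Taken in a conductor-like polarizable continuum model of toluene, the reaction energy is -6.0 kcal/mol in the 4-hydroxyphenyl member's case and -4.1 kcal/mol in the trifluoroacetyl member's; the difference comes to 1.9 kcal/mol, and the lower value belongs to the 4-hydroxyphenyl member. On paper, the trifluoroacetyl member's reaction forwards and the 4-hydroxyphenyl member's backwards add up to an exchange, whose energy is the trifluoroacetyl member's reaction energy less the 4-hydroxyphenyl member's. On going from the gas phase to the conductor-like model of toluene the reaction energy of the 4-hydroxyphenyl member shifts by -0.2 kcal/mol, the one of the trifluoroacetyl member by +0.2 kcal/mol; with its sign, the difference is +1.5 kcal/mol before and +1.9 kcal/mol after the change, 0.4 kcal/mol apart. The count for this class covers 177 pairs built from 120 reactions: by size, reaction energies shift by 0.4 kcal/mol in the median and differences change by 0.2 kcal/mol; eight in ten differences change by no more than 0.4 kcal/mol; a lower member can be named in the gas phase in 114 pairs: in the conductor-like model of toluene the same member is lower in 108, the other in none, and the call is too close in 6; this pair is part of that count. Given a further pair from this class, the difference in the conductor-like model of toluene can be put equal to the one in the gas phase, a rule that is off by 0.4 kcal/mol or less eight times out of ten; in 108 of the 114 ranked pairs the lower member stays the same; for a single reaction energy the median shift is 0.4 kcal/mol, two times the difference's 0.2 kcal/mol or more; whether the continuum model is right in itself, these counts do not say. This pair's own difference changes by 0.4 kcal/mol between the two settings, within the rule's 0.4 kcal/mol; and the 4-hydroxyphenyl member keeps the lower reaction energy from the gas phase to the conductor-like model of toluene.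

How often such an estimate holds was counted on some computed cases of the class; for further cases it may hold less often.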